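Which groups sit on the reacting atoms? Read them off this drawing with me: `COC(=O)c1ccc([CH2:8][C:3]Cl)cc1>>COC(=O)c1ccc(/[CH:8]=[CH:3]/Cl)cc1`. As drawn, from left to right, this step is a 1,2-shift of hydrogen in a singlet carbene.

Begin on the left, at C3. What does it carry? A chlorine and C8: two bonds as drawn, with no hydrogen on it and no formal charge. That atom is the carbene carbon. Now take its neighbour. C8 is a methylene carbon with two hydrogens, one of which we will call H8, and it is also joined to C3 and to a benzene ring. The two carbons thus have chlorine at one end and the ring at the other, with a single bond between C8 and C3.

What lies beyond them? The six-membered ring has a second substituent, para to C8: a methyl ester group, with its carbonyl carbon joined directly to the ring. Neither the ring nor the ester group carries a label in the drawing, and no bond of either changes between the two sides of the arrow.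

Which bonds do change, then? There are three, among three named atoms. H8-C3 forms. H8-C8 breaks. C8-C3 rises to a double bond. The two sides hold the same atoms: one molecule stands on the left, one on the right.

What is new in the product? It has a double bond between C8 and C3, drawn with the ring and the chlorine on opposite sides of it. C3 now bears chlorine and the former H8, and C8 bears the ring and its remaining hydrogen.

Counted from the reactant at its lowest located minimum; in this class one molecule passes through the saddle point; all at B3LYP-D3(BJ)/def2-SVP, geometries and harmonic frequencies too, as an ideal gas at 298.15 K and 1 atm. Added here are the changes in zero-point energy and thermal enthalpy and the entropy term, which is minus the temperature times the change in entropy. This reaction's barrier: 9.0 kcal/mol in electronic energy, 8.1 kcal/mol in free energy; the correction is -0.9 kcal/mol. Four in five of 117 counted reactions of the class show a correction from -2.6 kcal/mol to -0.8 kcal/mol, median -1.6 kcal/mol; here it lies inside that range. What to try on a further reaction of the class: take off 1.6 kcal/mol, allow a margin of 1.0 kcal/mol; at least four cases in five stayed inside that. For this reaction the median correction gives 7.4 kcal/mol, the computed barrier 8.1 kcal/mol: a gap of 0.7 kcal/mol, inside the margin.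

How often such an estimate holds was counted on some computed cases of the class; for further cases it may hold less often.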